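`O/[N:4]=[C:7](/O)[C:3](=[O:5])[NH2:6]`

Take the bonds N6-N4 and C3-N6 in this reaction as drawn: `O/[N:4]=[C:7](/O)[C:3](=[O:5])[NH2:6]>>O[N:4]([C:7](O)=[C:3]=[O:5])[NH2:6]`. A nitrogen-nitrogen bond forms, a carbon-nitrogen bond breaks, a carbon-carbon single bond becomes a double bond and a carbon-nitrogen double bond becomes a single bond: this step and the other members of its class, steps that start from one molecule, taken from a public data set and computed anew, share this pattern of bonds. Membership goes by the changing bonds and by which of them share an atom, not by what else the molecule bears; the largest member has 9 non-hydrogen atoms.

The reactant is a two-carbon chain with a nitrogen at each end. C3 is the carbon of a primary amide: it carries the carbonyl oxygen O5 and the amino nitrogen N6, which bears two hydrogens. C7, its neighbour, carries a hydroxyl group and is double-bonded to N4. N4 carries a hydroxyl group of its own, which makes this end of the chain an oxime. The amino nitrogen N6 has one neighbour other than hydrogen, C3, and N4 lies two bonds from C3 by way of C7. N6-N4 forms, a new bond between the two nitrogens. C3-N6 breaks, and C3 is left with two neighbours, C7 and O5. C7-C3 rises to a double bond. C7-N4 drops to a single bond. At the saddle point four of the five labelled atoms form a ring, and the other labelled atom lies outside it. The product is a ketene: C3 stands between C7 and O5 with a double bond to each. N4 now bears the amino group, a hydroxyl group and C7.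

In this class one molecule passes through the saddle point; level, geometries and harmonic frequencies: B3LYP-D3(BJ)/def2-SVP; an ideal gas, 298.15 K, 1 atm; barriers count from the minimum at the reactant end of the path. The Gibbs free energy of activation is the electronic barrier plus the changes in zero-point energy and thermal enthalpy, plus the entropy term, which is minus the temperature times the change in entropy. In electronic energy the barrier is 95.9 kcal/mol, in free energy 94.5 kcal/mol: this step's correction comes to -1.4 kcal/mol. Four in five of 56 counted steps of the class show a correction from -2.5 kcal/mol to -0.6 kcal/mol, median -1.5 kcal/mol; this step's correction lies inside that range. A margin of 1.0 kcal/mol around the electronic barrier less 1.5 kcal/mol took in at least four in five of these steps: keep it for a further step. Applied here the rule yields 94.4 kcal/mol, the calculation 94.5 kcal/mol; that leaves 0.1 kcal/mol, which is inside the margin.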